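How high is the barrier for this step, and what does that number become from one level of theory to another?

Two bonds have to be made in `CS(=O)(=O)[C:6]([CH:1]=[CH2:8])=[CH2:7].c1cc(C[CH:5]=[O:4])co1>>CS(=O)(=O)[C:6]1=[CH:1][CH2:8][C@@H:5](Cc2ccoc2)[O:4][CH2:7]1`: C8-C5 forms and C7-O4 forms. As drawn, no bond breaks outright. C5-O4 drops to a single bond, C8-C1 drops to a single bond, and C6-C7 drops to a single bond, while C1-C6 rises to a double bond. The chain C8, C1, C6, C7 carries the methylsulfonyl group on C6. The carbonyl pair C5 and O4 belongs to the other molecule, whose furan ring stays as it is. The product holds a new six-membered ring made of C6, C1, C8, C5, O4 and C7.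

As drawn, from left to right, this step is a hetero-Diels-Alder reaction of a diene with a heterodienophile.

The saddle point of this step and the minima on both sides were optimised at B3LYP-D3(BJ)/def2-SVP. At that saddle point the reacting atoms form a ring of six atoms, and the shape is exo. Every other level here is a single point on those same geometries. Two questions are open. What does the climb cost at the geometry's own level? And what number does each other level give for the same structures?

The setting, unless another is named: electronic energy, B3LYP-D3(BJ)/def2-SVP, the gas phase, with a barrier measured from the separated molecules.

Here the calculation arrives at a barrier that comes to 16.1 kcal/mol in electronic energy above the separated molecules at B3LYP-D3(BJ)/def2-SVP in the gas phase. The step as a whole comes with a reaction energy of -29.4 kcal/mol in electronic energy between the separate, relaxed molecules of the two sides at B3LYP-D3(BJ)/def2-SVP in the gas phase.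

Begin with the dispersion term, on the same basis set. With that term left off, the step has a barrier that comes to 25.6 kcal/mol in electronic energy above the separated molecules at B3LYP/def2-SVP//B3LYP-D3(BJ)/def2-SVP in the gas phase. For the two ends, this gives a reaction energy of -23.3 kcal/mol in electronic energy between the separate, relaxed molecules of the two sides at B3LYP/def2-SVP//B3LYP-D3(BJ)/def2-SVP in the gas phase. At B3LYP-D3(BJ)/def2-SVP, in electronic energy, the D3(BJ) dispersion term lowers the barrier, counted from the separated molecules, by 9.5 kcal/mol.

Next comes a new basis set under the same dispersion-corrected functional. On it the step shows a barrier that comes to 19.3 kcal/mol in electronic energy above the separated molecules at B3LYP-D3(BJ)/def2-TZVP//B3LYP-D3(BJ)/def2-SVP in the gas phase. The two ends stand at a reaction energy of -23.5 kcal/mol in electronic energy between the separate, relaxed molecules of the two sides at B3LYP-D3(BJ)/def2-TZVP//B3LYP-D3(BJ)/def2-SVP in the gas phase. Set against B3LYP-D3(BJ)/def2-SVP, B3LYP-D3(BJ)/def2-TZVP//B3LYP-D3(BJ)/def2-SVP raises the barrier, counted from the separated molecules, by 3.2 kcal/mol; both barriers are in electronic energy in the gas phase.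

What about another functional on that basis set? The step then has a barrier that comes to 21.4 kcal/mol in electronic energy above the separated molecules at M06-2X/def2-TZVP//B3LYP-D3(BJ)/def2-SVP in the gas phase. Its two ends stand at a reaction energy of -30.4 kcal/mol in electronic energy between the separate, relaxed molecules of the two sides at M06-2X/def2-TZVP//B3LYP-D3(BJ)/def2-SVP in the gas phase. Set against B3LYP-D3(BJ)/def2-SVP, M06-2X/def2-TZVP//B3LYP-D3(BJ)/def2-SVP raises the barrier, counted from the separated molecules, by 5.3 kcal/mol; both barriers are in electronic energy in the gas phase.

One more functional remains, on the basis set of the geometry's own level. There the step has a barrier that comes to 14.2 kcal/mol in electronic energy above the separated molecules at PBE0-D3(BJ)/def2-SVP//B3LYP-D3(BJ)/def2-SVP in the gas phase. Its two ends stand at a reaction energy of -38.2 kcal/mol in electronic energy between the separate, relaxed molecules of the two sides at PBE0-D3(BJ)/def2-SVP//B3LYP-D3(BJ)/def2-SVP in the gas phase. Set against B3LYP-D3(BJ)/def2-SVP, PBE0-D3(BJ)/def2-SVP//B3LYP-D3(BJ)/def2-SVP lowers the barrier, counted from the separated molecules, by 1.9 kcal/mol; both barriers are in electronic energy in the gas phase.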